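Notes on one step, drawing first. In `C[C@H:4]1[O:8][C@H:6]2CC[C@H:9]21>>C/[CH:4]=[CH:9]\CC[CH:6]=[O:8]` the only substituent outside the rings is the methyl group on C4, which also carries one hydrogen and has O8 and C9 as ring neighbours. What changes in this step is this: a carbon-carbon bond breaks, a carbon-oxygen bond breaks, a carbon-carbon single bond becomes a double bond and a carbon-oxygen single bond becomes a double bond; the class of this step holds steps that start from one molecule, taken from two public data sets and computed anew, that share one pattern of such changes with it. The sorting looks at the changing bonds and at which of them share an atom, at nothing beyond in the molecule; the members hold up to 9 non-hydrogen atoms. The reactant is a bicyclic ether with six ring atoms, built from two four-membered rings that share the C6-C9 bond. One ring runs C4, O8, C6, C9; the other runs C6, two methylene groups, C9. C6 and C9 are the ring-fusion carbons, each with one hydrogen. Three stereocentres are drawn, at C4, C6 and C9. C6-C9 breaks, and C4-O8 breaks in the same step. The product is an open chain with no ring left. C4-C9 rises to a double bond, with the methyl group on C4 and the methylene pair on C9 drawn cis across it. O8-C6 rises to a double bond, and C6 now bears one hydrogen and that oxygen as an aldehyde group at the end of the chain. The two barriers told here count from the minimum at the reactant end of the path; in this class one molecule passes through the saddle point; all at B3LYP-D3(BJ)/def2-SVP in the gas phase, the geometries and harmonic frequencies too. The energy that vibrations keep at absolute zero, the zero-point energy, differs between starting point and saddle point: that difference is added to the electronic barrier. With zero-point energy the barrier of this step reads 48.0 kcal/mol, in electronic energy 51.2 kcal/mol: they differ by the correction, -3.2 kcal/mol. 90 of this class's steps give a median correction of -3.1 kcal/mol; their middle four fifths span -4.0 kcal/mol to -2.4 kcal/mol; the step told here lies inside that range. For a further step of the class: its electronic barrier less 3.1 kcal/mol, margin 0.9 kcal/mol: enough in at least four of five counted steps. Applied here the rule yields 48.1 kcal/mol, the calculation 48.0 kcal/mol; that leaves 0.1 kcal/mol, which is inside the margin.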